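The question: which bonds does this step make and lose, and where does it stand within its class?

In the molecule `COC(=O)[N-:3][N+:2](C)=[CH2:7]`, N3 bears a formal negative charge and a methoxycarbonyl group. Its neighbour N2 bears a formal positive charge and a methyl group, and it is double-bonded to C7, a methylene end. The partner `CC(=O)[C:6](C)=[CH2:1]` has its methylene end at C1, which is double-bonded to C6, and C6 carries a methyl group and an acetyl group. The product as drawn is `COC(=O)[N:3]1[N:2](C)[CH2:7][CH2:1][C@:6]1(C)C(C)=O`.

As drawn, from left to right, this step is a 1,3-dipolar cycloaddition of an azomethine imine to an alkene.

Two bonds form: C7-C1 joins the two methylene ends, and N3-C6 joins the negatively charged nitrogen to the carbon that bears the acetyl group. C7-N2 drops to a single bond, and C1-C6 drops to a single bond. The new ring has five members: N3, N2, C7, C1 and C6. N2 and N3 carry no formal charge in the product. C6 is now bonded to N3, C1, a methyl group and an acetyl group, and the product is drawn with one defined configuration at C6.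

By reaction energy is meant the difference between the separate, relaxed molecules of the two sides; only the level of the energy changes: the geometries are those of B3LYP-D3(BJ)/def2-SVP; the energies are electronic, in the gas phase.

This step's reaction energy is -49.3 kcal/mol at B3LYP-D3(BJ)/def2-SVP and -39.6 kcal/mol at B3LYP-D3(BJ)/def2-TZVP: a shift of +9.7 kcal/mol.

For this class (238 counted steps), the median shift is +8.8 kcal/mol, with eight of ten between +8.0 kcal/mol and +10.1 kcal/mol; among those counted, this step lies inside that span.

For a further step in this class, the class's rule gives its reaction energy at B3LYP-D3(BJ)/def2-TZVP as the one at B3LYP-D3(BJ)/def2-SVP plus 8.8 kcal/mol; the margin is 1.3 kcal/mol, as far as that span reaches from the median; it is the shift's spread that the margin measures: how near either level comes to the true value is another matter.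

For this step the rule yields -49.3 kcal/mol plus 8.8 kcal/mol, that is -40.5 kcal/mol; at B3LYP-D3(BJ)/def2-TZVP the calculation gives -39.6 kcal/mol, a gap of 0.9 kcal/mol, inside the margin. On the same geometries the more reliable ωB97M-V/def2-TZVP gives this step a reaction energy of -51.6 kcal/mol.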